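Start at the reactant end of the path, before any bond has started to change: two separate molecules, with nothing yet joining them. The reaction as drawn is `C/[N:6]=[N+:2](\C)[N-:1]c1ccccc1F.C[C:8]#[CH:3]>>C[N:6]1[N:2](C)[N:1](c2ccccc2F)[C:8](C)=[CH:3]1`. As drawn, from left to right, this step is a 1,3-dipolar cycloaddition of an azimine to an alkyne.

Take the azimine, an open chain of three nitrogens: N6, N2 and N1. N6 is an end of that chain. It carries a methyl group and is drawn with a double bond to N2. N2 is the middle nitrogen, and it carries a second methyl group and a formal plus charge. N1 is the other end of the chain. It carries the formal minus charge and is joined to a benzene ring, and that ring has a fluorine on the carbon right next to the one bonded to N1.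

The alkyne is a chain of three carbons. C3 is its terminal carbon and carries a hydrogen. C8 is the inner alkyne carbon and carries a methyl group. C3-C8 is the triple bond, the only multiple bond in this partner.

Now read across the arrow. Two bonds form: N6-C3 and N1-C8. N6-C3 joins the methyl-bearing end of the nitrogen chain to the hydrogen-bearing alkyne carbon. N1-C8 joins the fluorophenyl-bearing end of the chain to the methyl-bearing alkyne carbon. N6-N2 drops to a single bond. C3-C8 is drawn as a triple bond on the left of the arrow and as a double bond on the right. N2-N1 is drawn as a single bond on both sides.

The product is one molecule with a five-membered ring, made of N6, N2, N1, C8 and C3 in that order around the ring. Three nitrogens stand in a row, and the two carbons are joined by a double bond. Every group stays on its atom: a methyl group on N6, a methyl group on N2, the fluorophenyl group on N1, a methyl group on C8 and the hydrogen on C3. The product is drawn with no formal charges.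

At B3LYP-D3(BJ)/def2-SVP in the gas phase: electronic energies, counted from the complex of the two partners; a bond's progress is the share made of its change in Wiberg bond order between the path's two ends. 20.4 kcal/mol is the barrier, -39.0 kcal/mol the reaction energy. The saddle point has N6-C3 at 2.01 Å (bond order 0.41) and N1-C8 at 2.31 Å (bond order 0.27). The 158 steps of its class, computed alike, have a median of 30% for how far the two forming bonds have come at the saddle point, and eight of ten lie between 28% and 32%; here it is 32% on the mean: this step lies at the upper edge of that span, within a point of its end. Cut in two at their median reaction energy, -51.5 kcal/mol, these steps stand so: the more downhill half has its saddle points at a median of 29%, the other half at 30%: within a point of each other: in this class the two halves do not part; this step is of the less downhill half. Beside two other classes computed alike, from the most downhill on, each with its median reaction energy and the median of how far the bonds have come at its saddle points: this step's class, 158 steps: -51.5 kcal/mol, 30%; a loss of carbon dioxide from a beta-lactone ([2+2] cycloreversion to an alkene), 142 steps: -14.7 kcal/mol, 59%; a loss of carbon monoxide from a pyrrole-2,3-dione to an imidoylketene, 49 steps: +39.7 kcal/mol, 75%. Eight of ten or more of the steps of this step's class keep within 2 points of its median; allow for as much on a next step of the class. At the more reliable ωB97M-V/def2-TZVP the median reaction energy for the loss of carbon monoxide from a pyrrole-2,3-dione to an imidoylketene would be about +31 kcal/mol in place of +39.7 kcal/mol.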